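What does the first structure show, before anything changes? It is `O=C=C=NO`, with labels `[O:5]=[C:1]=[C:3]=[N:7][OH:2]`. This is an unbranched chain of five heavy atoms. O5 is doubly bonded to C1, C1 is doubly bonded to C3, C3 is doubly bonded to N7, and N7 holds O2 by a single bond. O2 carries the only hydrogen of the molecule. Three double bonds stand in a row. C1 and C3 each have two neighbours. There is no ring and no formal charge.

An atom keeps its label through the whole chain. Among like atoms of a molecule, which one carries a label on is our convention, no finding. From the first structure to the last, by the labels: O2-C1 and C3-O5 are there at the end and were not at the start; O2-N7 and C1-C3 were there at the start and are not at the end.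

That leaves open what each step does on its own. Which of these changes fall to the first step and which to the second? What molecule stands at the joint? How high is each barrier?

What changes in the first step? In step 1 O2-C1 forms and O2-N7 breaks. O2 is the hydroxyl oxygen at one tip of the chain, and C1 is the carbon next to the other tip. N7 and C3 stand between them in the chain. At the saddle point the reacting atoms O2, N7, C3 and C1 form a ring of four atoms.

What molecule does that give? The product of the first step is `N#CC(=O)O`, with labels `[O:5]=[C:1]([C:3]#[N:7])[OH:2]`. C1 now has three neighbours: O5 by a double bond, the hydroxyl oxygen O2 by a single bond, and C3 by a single bond. That makes C1 the carbon of a carboxylic acid group. C1-C3 drops to a single bond between the two drawings. C3 and N7 are drawn with a triple bond where the reactant drew a double bond, and N7 has C3 as its one neighbour. The row of three double bonds is gone, and a cyano group sits on the acid carbon.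

On what footing do the energies stand? At B3LYP-D3/TZVP in the gas phase, all energies are electronic energies, without zero-point or thermal corrections; a barrier counts from the molecule before its step, optimised on its own. The energies are the RGD1 data set's own, at B3LYP-D3/TZVP; the set tied each saddle point to its reaction by a trained classifier and reports no path followed from any of them at a DFT level; bond orders and charges are ours, at B3LYP-D3(BJ)/def2-SVP on its geometries. The data set lists step 2 in the opposite direction: there the side told here as the reactant is listed as the product, and the barrier told here is counted from the data set's own energies of the saddle point and of that side.

How high is the barrier of the first step? The computed profile has a barrier of 25.1 kcal/mol for step 1. The step comes with a reaction energy of -75.2 kcal/mol for step 1. For the way back the calculation finds a reverse barrier of 100.3 kcal/mol for step 1.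

How far has each bond come at that saddle point? By bond order is meant the Wiberg bond order in the IAO basis, by charge the IAO charge, at B3LYP-D3(BJ)/def2-SVP on the data set's geometries. The geometry shows O2-C1 at 2.04 Å and O2-N7 at 1.81 Å at the saddle point of step 1. The forming bond has an O2-C1 bond order of 0.33, and the breaking bond has an O2-N7 bond order of 0.61. The two other bonds of the ring show a C1-C3 bond order of 1.19 and an N7-C3 bond order of 2.19.

What changes in the second step? In step 2 C3-O5 forms and C1-C3 breaks. In the reactant `[N:7]#[C:3][C:1](=[O:5])[OH:2]` the cyano carbon C3 is bonded to C1, and O5 is the carbonyl oxygen on C1. C3 and O5 are both neighbours of C1. At the saddle point C1, C3 and O5 form a ring of three atoms, and O2 stands outside it.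

What molecule does that give? The product of the second step is `[H]/[O+]=[C-]/OC#N`, with labels `[H]/[O+:2]=[C-:1]/[O:5][C:3]#[N:7]`. The cyano group hangs on O5, and O5 bridges C3 and C1. C1 has two neighbours, O5 and O2. C1-O5 drops to a single bond. C1-O2 rises to a double bond. As drawn, O2 bears a formal positive charge and carries a hydrogen, and C1 bears a formal negative charge. The molecule is again an open chain with no ring.

How high is the barrier of the second step? The computed value is a barrier of 95.2 kcal/mol for step 2. With it comes a reaction energy of 67.1 kcal/mol for step 2, and the way back has a reverse barrier of 28.0 kcal/mol for step 2.

How far has each bond come at this saddle point? Its geometry has C1-C3 at 1.61 Å and C3-O5 at 1.48 Å at the saddle point of step 2. The breaking bond shows a C1-C3 bond order of 0.64, and the forming bond shows a C3-O5 bond order of 0.69. The two carbon-oxygen bonds at C1 show a C1-O2 bond order of 1.29 and a C1-O5 bond order of 1.34.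

What may be said of the two steps laid end to end? Each step is an entry of its own in the data set; we have joined them: one entry's product is the next entry's reactant, and its energies in the two entries agree within 0.05 kcal/mol. Whether a molecule would take this road, the numbers do not say.

Where does the second saddle point stand on the common scale? The product of step 1 lies 75.2 kcal/mol below the starting molecule; step 2's barrier is 95.2 kcal/mol; so its saddle point lies 20.0 kcal/mol above the starting molecule.

Which point of the chain stands highest? The highest point of this chain is the saddle point of step 1, 25.1 kcal/mol above the starting molecule.

Where does this road end? This chain ends 8.1 kcal/mol below the starting molecule.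

Which step has the largest barrier, and is its saddle point also the top of the chain? Step 2 has the largest barrier, 95.2 kcal/mol, which is also the largest rise to any later saddle point: judged by electronic energy, it is the slowest step of this chain. The slowest step of this chain is not its highest point: step 2 has the largest barrier, and the highest point is the saddle point of step 1.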